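`COC[C:5]#[N+:9][S-:1].Clc1cccc([C:2]#[N:6])c1`

The methoxymethyl group sits on C5, and C5 is triple-bonded to N9. N9 bears a positive formal charge and is joined to S1, which bears a negative one and has no other neighbour. In the second molecule C2 and N6 make up the cyano group: N6 is a terminal nitrogen, and C2 sits on a benzene ring that carries a chlorine atom meta to it. The reaction as drawn is `COC[C:5]#[N+:9][S-:1].Clc1cccc([C:2]#[N:6])c1>>COC[c:5]1[n:9][s:1][c:2](-c2cccc(Cl)c2)[n:6]1`. The step drawn here, read from left to right, is a 1,3-dipolar cycloaddition of a nitrile sulfide to a cyano group.

Two bonds form, C5-N6 and S1-C2. In the drawn product C5 keeps its methoxymethyl group and C2 keeps its chlorinated benzene ring, while N9 stays joined to C5 and to S1, and N6 stays joined to C2. C5-N9 and N6-C2 are triple bonds on the left of the arrow. The two formal charges are absent on the right. The new molecule holds a five-membered ring with sulfur and two nitrogens in it, and the benzene ring hangs on it as a substituent.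

For what comes next, energies are given in electronic energy at B3LYP-D3(BJ)/def2-SVP in the gas phase and a barrier is counted from the complex of the two partners, unless something else is named. For the bonds, the bond orders are of Wiberg's kind, in the IAO basis. The path runs in one stage. Where does the transition state lie? 31% of the stretch of the path in which the bonds change lies before the transition state.

How high does the path climb to that point? The climb comes out as a barrier of 13.1 kcal/mol at B3LYP-D3(BJ)/def2-SVP in the gas phase, in electronic energy, above the complex of the two partners. Beside it stands a barrier of 15.3 kcal/mol at ωB97M-V/def2-TZVP//B3LYP-D3(BJ)/def2-SVP in the gas phase, in electronic energy, above the complex of the two partners.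

How far have the bond changes come at the transition state? Judged by how far the bond changes have come at the transition state, 22% on average (under 40% early, over 60% late), the transition state is early; the per cent of the stretch says where it lies on the way, which is another measure.

The atoms to watch from here are C5 with N6 and S1 with C2. On the other side of the transition state, what lengths and bond orders do C5-N6 and S1-C2 have? 50% into the stretch of the path in which the bonds change, the electronic energy at B3LYP-D3(BJ)/def2-SVP in the gas phase stands at 6.9 kcal/mol above the complex of the two partners; C5-N6 is 1.78 Å long (bond order 0.64), S1-C2 is 2.47 Å long (0.47).

Then what lengths and bond orders do C5-N6 and S1-C2 reach? 97% into that stretch the energy stands at -33.3 kcal/mol; C5-N6 is 1.39 Å long (bond order 1.20), S1-C2 is 1.89 Å long (1.05). The path goes on beyond the point at 97% of that stretch: the energy there is still 11.1 kcal/mol above the minimum at the product end of the path. The step has a reaction energy of -44.4 kcal/mol at B3LYP-D3(BJ)/def2-SVP in the gas phase, in electronic energy, between the minima at the two ends of the path.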